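`C/[N:5]=[CH:4]\N[CH:6](C)[CH:9](C)[NH2:2]`

Start with the groups: a methyl group sits on N5, another on C6 and a third on C9, and C9 also carries the primary amino group of N2, one of whose hydrogens is H2. The step as drawn is `C/[N:5]=[CH:4]\N[CH:6](C)[CH:9](C)[NH2:2]>>C[NH:5][CH:4]1N[CH:6]1C.[H]/[N:2]=[CH:9]\C`. The steps classed with this one are steps that start from one molecule, taken from two public data sets and computed anew; they share one pattern of bonds with it: a carbon-carbon bond forms, a hydrogen-nitrogen bond forms, a carbon-carbon bond breaks, a hydrogen-nitrogen bond breaks, a carbon-nitrogen single bond becomes a double bond and a carbon-nitrogen double bond becomes a single bond. Of a structure only the changing bonds, and which of them have an atom in common, decide on membership; 10 non-hydrogen atoms is the largest member's size.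

The starting material is a single open chain. N5 is double-bonded to C4, and C4 carries one hydrogen and an unlabelled nitrogen with its own hydrogen, which puts C4 between two nitrogens as the carbon of an amidine. That unlabelled nitrogen links C4 to C6. C6 and C9 are neighbouring carbons, each with one hydrogen. C6-C9 breaks and N2-H2 breaks. C6-C4 forms and N5-H2 forms. C9-N2 rises to a double bond and C4-N5 drops to a single bond. The reacting atoms C4, C6, C9, N2, H2 and N5 form a ring of six atoms at the saddle point.

One product is an aziridine: its new three-membered ring holds C4, C6 and the linking nitrogen, and C4 now bears N5 as a methylamino group. The other product is an imine, with N2 now bearing a single hydrogen.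

Both barriers count from the minimum at the reactant end of the path, at B3LYP-D3(BJ)/def2-SVP in the gas phase, with geometries and harmonic frequencies of that level; in this class one molecule passes through the saddle point. No vibration is ever at rest; what all of them keep at absolute zero is the zero-point energy, and its change enters the barrier. With zero-point energy the barrier of this step reads 75.0 kcal/mol, in electronic energy 80.0 kcal/mol: they differ by the correction, -5.0 kcal/mol. Counted over 39 of the class's steps, the correction has a median of -3.5 kcal/mol; the middle four fifths reach from -4.8 kcal/mol to -2.6 kcal/mol; the step told here lies under that range. On a further step of the class take 3.5 kcal/mol off the electronic barrier and keep a margin of 1.3 kcal/mol: that held in at least four of five counted steps. 80.0 kcal/mol less 3.5 kcal/mol leaves 76.5 kcal/mol; computed: 75.0 kcal/mol; the gap, 1.5 kcal/mol, lies outside the margin.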